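Both paths start from the same two molecules, the diazo compound `CC[CH:4]=[N+:2]=[N-:5]` and the alkyne `C[C:3]#[C:6]CC#N`. In the diazo compound, C4 carries an ethyl group and a hydrogen and is bonded to N2, and N2 is bonded to the terminal nitrogen N5. In the alkyne, C3 and C6 are joined by a triple bond; C3 carries a methyl group and C6 a cyanomethyl group, a methylene unit that ends in the cyano group. The diazo compound adds across the triple bond through its two ends, C4 and N5, and the fork lies in which end meets which alkyne carbon.

Path 1 is drawn as `CC[CH:4]=[N+:2]=[N-:5].C[C:3]#[C:6]CC#N>>CC[C@H:4]1[N:2]=[N:5][C:6](CC#N)=[C:3]1C`: C4-C3 forms and N5-C6 forms. Path 2 is drawn as `CC[CH:4]=[N+:2]=[N-:5].C[C:3]#[C:6]CC#N>>CC[C@H:4]1[N:2]=[N:5][C:3](C)=[C:6]1CC#N`: C4-C6 forms and N5-C3 forms. C4 thus meets C3 on one path and C6 on the other, and N5 takes the remaining alkyne carbon. Each path makes two new bonds and closes a five-membered ring of C4, N2, N5 and the two alkyne carbons. On both paths C4-N2 drops to a single bond, and the carbon-carbon triple bond of the alkyne is drawn as a double bond in the ring. In both rings N2 and N5 stand next to each other, joined by a double bond, and the cyano group stays as drawn.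

The two products differ in where the substituents end up. Path 1 leads to `CC[C@H:4]1[N:2]=[N:5][C:6](CC#N)=[C:3]1C`, with the cyanomethyl-bearing C6 bonded to N5 and the methyl-bearing C3 bonded to C4. Path 2 leads to `CC[C@H:4]1[N:2]=[N:5][C:3](C)=[C:6]1CC#N`, with C6 bonded to C4 and C3 bonded to N5.

Three questions are open. How far have the new bonds come at each transition state? What barrier does each path show? And does the calculation separate the two paths?

At each transition state the reacting atoms form a ring of five atoms. By bond order is meant the Wiberg bond order in the IAO basis, at B3LYP-D3(BJ)/def2-SVP. Take the route through C4-C3 and N5-C6. The optimised structure has lengths of 2.29 Å for C4-C3 and 2.33 Å for N5-C6 at the transition state of path 1. In terms of bond order, C4-C3 has made 28% of its change in bond order, and N5-C6 has made 21% of its change in bond order. The other route runs through C4-C6 and N5-C3, and its optimised structure has lengths of 2.27 Å for C4-C6 and 2.34 Å for N5-C3 at the transition state of path 2. Here, C4-C6 has made 29% of its change in bond order, and N5-C3 has made 22% of its change in bond order. Where do these two structures stand between the starting molecules and the ring? The transition state is early in both paths.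

With the geometries in hand, the energies come next. What follows is electronic energy at ωB97M-V/def2-TZVP on geometries from B3LYP-D3(BJ)/def2-SVP in the gas phase, with each barrier counted from the separated molecules, wherever nothing else is named. How high are the two barriers? The barrier in electronic energy above the separated molecules at ωB97M-V/def2-TZVP//B3LYP-D3(BJ)/def2-SVP in the gas phase on path 1, 14.4 kcal/mol, and that on path 2, 13.6 kcal/mol, are about the same. How wide is the gap between them? In the calculation, the barrier in electronic energy above the separated molecules at ωB97M-V/def2-TZVP//B3LYP-D3(BJ)/def2-SVP in the gas phase of path 2 and that of path 1 lie 0.8 kcal/mol apart, which counts as about the same. As for the fork itself, path 2 and path 1 lie too close to name a winner.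

What energy separates each ring from the starting molecules? The reaction energy in electronic energy between the separate, relaxed molecules of the two sides at ωB97M-V/def2-TZVP//B3LYP-D3(BJ)/def2-SVP in the gas phase on path 1, -60.6 kcal/mol, and that on path 2, -60.3 kcal/mol, are about the same. The barriers can also be read at the level used for the geometries: the barrier in electronic energy above the separated molecules at B3LYP-D3(BJ)/def2-SVP in the gas phase on path 1, 11.2 kcal/mol, and that on path 2, 10.2 kcal/mol, are about the same.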